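`Cl[C:4]#[N+:3][N-:7]c1ccccc1.c1cc(C[C:9]#[CH:6])co1>>Cl[c:4]1[n:3][n:7](-c2ccccc2)[cH:6][c:9]1Cc1ccoc1`

`c1ccc([N-:7][N+:3]#[CH:4])cc1.c1cc(C[C:9]#[CH:6])co1>>c1ccc(-[n:7]2[n:3][cH:4][c:9](Cc3ccoc3)[cH:6]2)cc1`

The two reactions drawn here belong to one class: read from left to right, each is a 1,3-dipolar cycloaddition of a nitrile imine to an alkyne.

The single change between the two structures lies on C4 of the nitrile imine: the chloro member carries a chlorine atom there and the hydrogen member a hydrogen atom. All other atoms are the same in both drawings, and what is said of them applies to both members. In the nitrile imine, C4 is joined by a triple bond to N3, which carries the formal positive charge. N3 is bonded to N7, which carries the formal negative charge and a phenyl ring. The partner is a terminal alkyne: C6 bears a hydrogen atom, and C9 bears a methylene group that links the triple bond to a furan ring, at a ring carbon one atom removed from the oxygen. Two bonds form, C4-C9 and N7-C6, and no bond breaks in the drawing. These new bonds close a ring of five atoms: C4, N3, N7, C6 and C9. The changed group therefore sits directly on an atom that gains a bond. Each product is a neutral pyrazole with a phenyl ring on N7, a hydrogen atom on C6 and the furan-bearing methylene group on C9. C4 of the pyrazole bears chlorine in the chloro member and hydrogen in the hydrogen member.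

A gap is called only where it is larger than 1.0 kcal/mol; the numbers compared are electronic energies in the gas phase; the two barriers have one kind of zero: the separated molecules; the geometries come from B3LYP-D3(BJ)/def2-SVP for both levels. The chloro member's barrier stands at 6.7 kcal/mol and the hydrogen member's at 10.1 kcal/mol at M06-2X/def2-TZVP, a gap of 3.4 kcal/mol with the chloro member as the lower. At ωB97M-V/def2-TZVP, the chloro member has a barrier of 4.9 kcal/mol and the hydrogen member one of 8.4 kcal/mol; between the two lies a gap of 3.5 kcal/mol, the chloro member being the lower. The barriers move by -1.8 kcal/mol for the chloro member and by -1.7 kcal/mol for the hydrogen member between M06-2X/def2-TZVP and ωB97M-V/def2-TZVP; taken as the hydrogen member's barrier less the chloro member's, the gap is +3.4 kcal/mol at M06-2X/def2-TZVP and +3.5 kcal/mol at ωB97M-V/def2-TZVP, a move of 0.1 kcal/mol. Taking the counted pairs of the class together, 97 pairs of 120 reactions, a single barrier moves by a median of 1.6 kcal/mol, the gap of a pair by a median of 0.2 kcal/mol, signs left aside; eight of ten gaps keep within 0.6 kcal/mol; where the gap is called at M06-2X/def2-TZVP, in 60 pairs, the order holds at ωB97M-V/def2-TZVP in 56, turns in none and is too close to call in 4; this pair is one of those counted. Should a further pair of this class come up, carry the gap over from M06-2X/def2-TZVP to ωB97M-V/def2-TZVP unchanged and allow 0.6 kcal/mol, which covers eight cases of ten; the barriers themselves move at least twice as far: 1.6 kcal/mol in the median against 0.2 kcal/mol; none of these numbers says how accurate either level is. The gap of this pair moves by 0.1 kcal/mol, which lies within the 0.6 kcal/mol of eight in ten; the pair's order holds: the chloro member has the lower barrier at M06-2X/def2-TZVP and at ωB97M-V/def2-TZVP.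

How often such an estimate holds was counted on some computed cases of the class; for further cases it may hold less often.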